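How much does the barrier of this ring closure depend on the level of theory I pick?

Let us start with the drawing, because the structures come before any number: `CCC[C:9]#[N+:3][N-:4]C.CS(=O)(=O)[C:7]#[N:8]>>CCC[c:9]1[n:3][n:4](C)[c:7](S(C)(=O)=O)[n:8]1`. In the left partner a propyl chain sits on C9 and a methyl group sits on N4, with N3 between those two atoms. N3 carries a formal plus charge and N4 a formal minus charge. In the right partner C7 carries a methylsulfonyl group and is joined to N8 of the cyano group. Two bonds form, C9-N8 and N4-C7. C9-N3 and N8-C7 are drawn as triple bonds on the left and stand inside the ring on the right. The product holds a five-membered ring.

The step drawn here, read from left to right, is a 1,3-dipolar cycloaddition of a nitrile imine to a cyano group.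

Now to your question. The saddle point and the minima on both sides were optimised at B3LYP-D3(BJ)/def2-SVP in the gas phase, and every other level in this answer is a single point on those geometries. What barrier does each level give? What do the two ends of the path come to? And how far does each barrier stand from the value of the geometry's own level?

For the energies, the level is B3LYP-D3(BJ)/def2-SVP in the gas phase, the energies are given in electronic energy and a barrier is counted from the complex of the two partners, unless something else is named.

The optimised saddle point has a barrier that comes to 3.2 kcal/mol above the complex of the two partners, in electronic energy at B3LYP-D3(BJ)/def2-SVP in the gas phase. The opening single point on those structures gives a barrier that comes to 2.0 kcal/mol above the complex of the two partners, in electronic energy at B3LYP-D3(BJ)/6-31G(d)//B3LYP-D3(BJ)/def2-SVP in the gas phase. The next one, with the same functional and another basis set, gives a barrier that comes to 2.7 kcal/mol above the complex of the two partners, in electronic energy at B3LYP-D3(BJ)/def2-TZVP//B3LYP-D3(BJ)/def2-SVP in the gas phase. Three single points remain, and they belong to the other functional. Its series opens with a barrier that comes to 3.8 kcal/mol above the complex of the two partners, in electronic energy at M06-2X/6-31G(d)//B3LYP-D3(BJ)/def2-SVP in the gas phase. Then comes a barrier that comes to 3.5 kcal/mol above the complex of the two partners, in electronic energy at M06-2X/6-311+G(d,p)//B3LYP-D3(BJ)/def2-SVP in the gas phase. The series closes with a barrier that comes to 4.0 kcal/mol above the complex of the two partners, in electronic energy at M06-2X/def2-TZVP//B3LYP-D3(BJ)/def2-SVP in the gas phase.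

Now the two ends of the path, taken in the same sequence. The optimised structures give a reaction energy of -85.2 kcal/mol between the minima at the two ends of the path, in electronic energy at B3LYP-D3(BJ)/def2-SVP in the gas phase. The opening single point has a reaction energy of -85.7 kcal/mol between the minima at the two ends of the path, in electronic energy at B3LYP-D3(BJ)/6-31G(d)//B3LYP-D3(BJ)/def2-SVP in the gas phase. Next stands a reaction energy of -80.4 kcal/mol between the minima at the two ends of the path, in electronic energy at B3LYP-D3(BJ)/def2-TZVP//B3LYP-D3(BJ)/def2-SVP in the gas phase. With the other functional, the series begins at a reaction energy of -92.1 kcal/mol between the minima at the two ends of the path, in electronic energy at M06-2X/6-31G(d)//B3LYP-D3(BJ)/def2-SVP in the gas phase. After that comes a reaction energy of -89.0 kcal/mol between the minima at the two ends of the path, in electronic energy at M06-2X/6-311+G(d,p)//B3LYP-D3(BJ)/def2-SVP in the gas phase. The series ends with a reaction energy of -87.9 kcal/mol between the minima at the two ends of the path, in electronic energy at M06-2X/def2-TZVP//B3LYP-D3(BJ)/def2-SVP in the gas phase.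

That leaves your original question, so let us set each barrier against the geometry's own value, one level at a time. For the opening single point, going from B3LYP-D3(BJ)/def2-SVP to B3LYP-D3(BJ)/6-31G(d)//B3LYP-D3(BJ)/def2-SVP, in electronic energy in the gas phase, lowers the barrier, counted from the complex of the two partners, by 1.2 kcal/mol. For its partner with the same functional, going from B3LYP-D3(BJ)/def2-SVP to B3LYP-D3(BJ)/def2-TZVP//B3LYP-D3(BJ)/def2-SVP, in electronic energy in the gas phase, moves the barrier, counted from the complex of the two partners, by 0.5 kcal/mol: the two values count as about the same. Turning to the other functional, going from B3LYP-D3(BJ)/def2-SVP to M06-2X/6-31G(d)//B3LYP-D3(BJ)/def2-SVP, in electronic energy in the gas phase, moves the barrier, counted from the complex of the two partners, by 0.6 kcal/mol: the two values count as about the same. With the next basis set, going from B3LYP-D3(BJ)/def2-SVP to M06-2X/6-311+G(d,p)//B3LYP-D3(BJ)/def2-SVP, in electronic energy in the gas phase, moves the barrier, counted from the complex of the two partners, by 0.3 kcal/mol: the two values count as about the same. And for the closing single point, going from B3LYP-D3(BJ)/def2-SVP to M06-2X/def2-TZVP//B3LYP-D3(BJ)/def2-SVP, in electronic energy in the gas phase, moves the barrier, counted from the complex of the two partners, by 0.8 kcal/mol: the two values count as about the same.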